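`CC(C)/[CH:6]=[S+:8]/[O-:3].C[C:2]#[C:7]C(F)(F)F`

Two bonds have to be made here, C6-C7 and O3-C2, and you read them off the reaction as drawn: `CC(C)/[CH:6]=[S+:8]/[O-:3].C[C:2]#[C:7]C(F)(F)F>>CC(C)[C@@H:6]1[S:8][O:3][C:2](C)=[C:7]1C(F)(F)F`. And what has to be broken? No atom leaves either partner: C6-S8 drops to a single bond and C7-C2 drops to a double bond. Take the left-hand partner. C6 carries a hydrogen and the isopropyl group and is doubly bonded to S8, and S8 carries O3. The formal charges stand on this unit: plus on S8, minus on O3. What are its two ends? C6 and O3, with S8 between them. Now the right-hand partner: a triple bond between C2 and C7, with a methyl group on C2 and the trifluoromethyl group on C7. Which end meets which? The product tells you: C6 is joined to C7, the carbon with the trifluoromethyl group, and O3 is joined to C2, the carbon with the methyl group. Walk round the product and you pass C6, S8, O3, C2, C7 and come back to C6: a five-membered ring. S8 and O3 are neighbours in that ring, as they are in the reactant. The product carries no formal charges. C6 is now a stereocentre, with hydrogen, the isopropyl group, S8 and C7 on it. At the transition state the reacting atoms form a ring of five atoms. How high is that saddle point?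

No structure was relaxed in a solvent: each number there rests on single points at the gas-phase geometries and is set against the gas phase; energies are electronic, at B3LYP-D3(BJ)/def2-SVP, the barrier counted from the complex of the two partners; 0.5 kcal/mol or less counts as about the same. The calculation finds a barrier of 15.7 kcal/mol in the gas phase for this ring closure. Acetonitrile raises the barrier by 0.6 kcal/mol in the conductor-like model and raises it by 0.4 kcal/mol in SMD: the second counts as about the same as in the gas phase. Keep the two groups on the triple bond in view: methyl on C2 and trifluoromethyl on C7. Toluene raises the barrier by 0.3 kcal/mol in the conductor-like model and raises it by 0.3 kcal/mol in SMD: both count as about the same as in the gas phase. The isopropyl group stands on C6 on both sides of the arrow. Acetonitrile and toluene leave the barrier about where the other does, 0.3 kcal/mol apart, both in the conductor-like model. By charge is meant the IAO charge. The labelled atoms are C6, S8 and O3 of the left-hand partner and C2 and C7 of the right-hand partner, and at them C6-C7 and O3-C2 form, C6-S8 drops to a single bond and C7-C2 drops to a double bond. Signs aside, the labelled atoms bear 0.30 e less charge at the transition state than at the reactant end of the path. Take 100 steps computed alike whose labelled atoms bear over 0.10 e less charge, signs aside, at the transition state: acetonitrile in the conductor-like model lowers the barrier in 31 of them, leaves it about the same in 36 and raises it in 33; this step is among the 33 with the higher barrier; in SMD acetonitrile leaves this step's barrier about the same. Oxidised sulfur needs a larger basis than def2-SVP. B3LYP-D3(BJ)/def2-SVP puts this step's gas-phase barrier too low: on the same geometries ωB97M-V/def2-TZVP gives 22.8 kcal/mol.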